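`COC(OC)[C:4]#[N+:6][N-:1][C:3](C)=[C:8](C)[CH3:9]`

Two bonds have to change: H9-C4 forms and H9-C9 breaks, in the reaction `COC(OC)[C:4]#[N+:6][N-:1][C:3](C)=[C:8](C)[CH3:9]>>COC(OC)/[CH:4]=[N:6]/[N:1]=[C:3](/C)[C:8](C)=[CH2:9]`. The step drawn here, read from left to right, is a [1,6] shift of hydrogen from a methyl group, cis to the dipole on the far carbon of the vinyl group, to the nitrile carbon of an N-vinyl nitrile imine, giving an azine. This shift is one of two rival steps of this nitrile imine, and this calculation does not show it to beat the other, ring closure to a 4H-pyrazole.

H9 has to pass from C9 to C4, and the atoms between them are C8, C3, N1 and N6, in that order. In the left-hand structure, C9 is a methyl carbon on C8, and C8 carries a second methyl group. C3 is joined to C8 by a double bond, carries a methyl group of its own and is bonded to N1. N1 bears the formal negative charge and N6 the formal positive charge, and N6 is triply bonded to C4, which holds the carbon with the two methoxy groups. In the right-hand structure, C4 carries the former H9, C9 is a methylene end and the formal charges are gone. The bonding between the two ends is redrawn as well. C9-C8 rises to a double bond, C3-N1 rises to a double bond, and C8-C3 drops to a single bond. N6-C4 is triple as drawn on the left and double as drawn on the right. N6-N1 is drawn single on both sides. The two methoxy groups and the methyl groups on C3 and C8 take no part in the drawn change.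

For the energies that come next, the setting, unless another is named: electronic energy, B3LYP-D3(BJ)/def2-SVP, the gas phase, with a barrier measured from the minimum at the reactant end of the path. For the bonds, the bond orders are of Wiberg's kind, in the IAO basis. The path has a single stage. The atoms to read on the way are H9, C9 and C4. 26% of the way along the stretch of the path in which the bonds change, the electronic energy at B3LYP-D3(BJ)/def2-SVP in the gas phase lies 12.2 kcal/mol above the minimum at the reactant end of the path; H9-C4 measures 1.74 Å (bond order 0.12), H9-C9 measures 1.13 Å (0.82).

Where on this stretch does the transition state lie? The transition state is reached at 50% of the stretch of the path in which the bonds change. How is it placed when judged by the bond orders? Early or late is judged here by the bond orders: on average the two forming and breaking bonds have come 46% of their way at the transition state (early under 40%, late over 60%), which makes it central; the place on the way, in per cent of the stretch, is a second measure. What height does it reach? The computed step has a 17.7 kcal/mol barrier at B3LYP-D3(BJ)/def2-SVP in the gas phase, in electronic energy, above the minimum at the reactant end of the path, beside a 21.2 kcal/mol barrier at ωB97M-V/def2-TZVP//B3LYP-D3(BJ)/def2-SVP in the gas phase, in electronic energy, above the minimum at the reactant end of the path.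

C9 and C4 come up again past the saddle point, with H9 between them. 74% of the way along the stretch of the path in which the bonds change, the electronic energy at B3LYP-D3(BJ)/def2-SVP in the gas phase lies 8.4 kcal/mol above the minimum at the reactant end of the path; H9-C4 measures 1.12 Å (bond order 0.80), H9-C9 measures 1.75 Å (0.11). At 74% of that stretch the path is not yet at its end: the energy there lies 33.8 kcal/mol above the minimum at the product end of the path. The calculation gives a -25.4 kcal/mol reaction energy at B3LYP-D3(BJ)/def2-SVP in the gas phase, in electronic energy, between the minima at the two ends of the path.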